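`C[C:2]1=[C:3](c2ccccn2)[N:5](C)[C:4](=[O:6])[C:9]1=O`

Methyl groups sit on C2 and N5, a pyridine ring joined through the carbon next to its nitrogen sits on C3, and carbonyl oxygens sit on C4 and C9 in the left-hand molecule of `C[C:2]1=[C:3](c2ccccn2)[N:5](C)[C:4](=[O:6])[C:9]1=O>>C[C:2](/[C:3](c1ccccn1)=[N:5]/C)=[C:9]=O.[C-:4]#[O+:6]`. As drawn, from left to right, this step is a loss of carbon monoxide from a pyrrole-2,3-dione to an imidoylketene. The ring of the reactant has five atoms, four of them carbon and one nitrogen. C2 and C3 share the ring's carbon-carbon double bond, and C3 is bonded to N5. C4 stands between N5 and C9, with O6 as its carbonyl oxygen. C9 closes the ring through its bond to C2, with a carbon neighbour on each side. Two bonds break, N5-C4 and C4-C9, and these are the two ring bonds at C4. C4 leaves with O6 as carbon monoxide, the small molecule on the right, drawn with a formal minus charge on C4 and a formal plus charge on O6. The C4-O6 bond, drawn double in the ring, is drawn triple in that molecule. No pair of atoms that were apart in the reactant becomes bonded. The larger molecule on the right is an open chain with no formal charges. N5-C3 rises to a double bond, giving a carbon-nitrogen double bond at the carbon that bears the pyridine ring. C2-C3 drops to a single bond. C9-C2 rises to a double bond. C9 is now a two-coordinate carbon with one double bond to C2 and one to its oxygen, and this is the ketene end of the chain. By reaction energy is meant the difference between the separate, relaxed molecules of the two sides; the comparison is of electronic energies in the gas phase; both levels are run on one set of geometries, from B3LYP-D3(BJ)/def2-SVP. This step's reaction energy is 46.9 kcal/mol at B3LYP-D3(BJ)/def2-SVP and 35.5 kcal/mol at ωB97M-V/def2-TZVP; that is a shift of -11.4 kcal/mol. In this class, with 226 steps counted, the shift has a median of -10.5 kcal/mol, eight of ten from -11.2 kcal/mol to -9.6 kcal/mol; this step, one of those counted, lies under that span. Given a further step of the class, take 10.5 kcal/mol off its reaction energy at B3LYP-D3(BJ)/def2-SVP to estimate the one at ωB97M-V/def2-TZVP; the margin is 0.9 kcal/mol (how far the span above reaches from its median); what the margin covers is the shift's spread among the counted steps, not the error of either level. On this step: 46.9 kcal/mol less 10.5 kcal/mol gives 36.4 kcal/mol, where ωB97M-V/def2-TZVP gives 35.5 kcal/mol; 0.9 kcal/mol apart, inside the margin; a step beyond the span's end nearer the median can still lie inside the margin, which is the span's longer side.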